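I start with what is drawn. The dipole is `CC(=O)[C:4]#[N+:9][O-:8]`: an acetyl group sits on C4, then come N9 and O8, with a formal plus on N9 and a formal minus on O8. The alkene is `[CH2:2]=[C:7](C)C(C)=O`. Its C2 is a bare methylene end. Its C7 carries a methyl group and an acetyl group.

Now the bonds. C4-C2 forms. O8-C7 forms. C2-C7 drops to a single bond, and C4-N9 drops to a double bond. The reacting atoms C4, N9, O8, C7 and C2 form a ring of five atoms at the transition state. The product is `CC(=O)[C:4]1=[N:9][O:8][C@:7](C)(C(C)=O)[CH2:2]1`, where C7 has four non-hydrogen neighbours.

How high should the climb be? The forecaster reasoned that both partners carry an acetyl group and are therefore electron-poor. It reasoned that no donor-acceptor push would help, but that the dipole would still be reactive by its nature. It expected the two substituents on C7 to add some cost. A moderate barrier was guessed.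

And the energy released? The forecaster argued that two pi bonds would be traded for two sigma bonds, which should pay well. It thought that the quaternary carbon and the lost conjugation of the enone would take a little back.

Now I need a convention before any energy: barriers are counted from the separated molecules; unless something else is named they are given in electronic energy, in the gas phase, at ωB97M-V/def2-TZVP//B3LYP-D3(BJ)/def2-SVP.

The saddle point then stands at a 10.5 kcal/mol barrier in electronic energy above the separated molecules at ωB97M-V/def2-TZVP//B3LYP-D3(BJ)/def2-SVP in the gas phase. On the height of the climb, the blind forecast of 14.0 kcal/mol for the barrier in electronic energy above the separated molecules at ωB97M-V/def2-TZVP//B3LYP-D3(BJ)/def2-SVP in the gas phase lies 3.5 kcal/mol over the calculated value. The blind forecast of -42.0 kcal/mol for the reaction energy in electronic energy between the separate, relaxed molecules of the two sides at ωB97M-V/def2-TZVP//B3LYP-D3(BJ)/def2-SVP in the gas phase lies 12.6 kcal/mol over the calculated value.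

That was one kind of energy. I go on through the others, one at a time. Zero-point energy comes next: going from electronic energy to electronic energy with zero-point energy at B3LYP-D3(BJ)/def2-SVP in the gas phase moves the barrier, counted from the separated molecules, by 0.8 kcal/mol, which counts as about the same. Then enthalpy: going from electronic energy to enthalpy at B3LYP-D3(BJ)/def2-SVP in the gas phase moves the barrier, counted from the separated molecules, by 0.3 kcal/mol, which counts as about the same. Free energy is the next kind, and here going from electronic energy to free energy (harmonic, 1 atm) at B3LYP-D3(BJ)/def2-SVP in the gas phase raises the barrier, counted from the separated molecules, by 13.8 kcal/mol. That leaves me with a 24.3 kcal/mol barrier in free energy (harmonic, 1 atm) above the separated molecules at ωB97M-V/def2-TZVP//B3LYP-D3(BJ)/def2-SVP in the gas phase.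

The soft vibrations get a second treatment. After Grimme, each vibration's entropy lies between that of a harmonic oscillator and that of a free rotor, closer to the rotor the softer the vibration is, while zero-point energy and enthalpy stay harmonic. With it I get a 24.9 kcal/mol barrier in free energy (low modes after Grimme, 1 atm) above the separated molecules at ωB97M-V/def2-TZVP//B3LYP-D3(BJ)/def2-SVP in the gas phase.

Last, the standard state. With the same treatment of the soft vibrations, the calculation yields a 23.0 kcal/mol barrier in free energy (low modes after Grimme, 1 M) above the separated molecules at ωB97M-V/def2-TZVP//B3LYP-D3(BJ)/def2-SVP in the gas phase.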